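The forecaster thought of a chlorinated ketene meeting an aldehyde, with a four-membered lactone as the outcome. Start with what the drawing gives. Partner A is `O=[C:3]=[CH:4]Cl`, which bears C3 and C4, and partner B is `CC(C)(C)OC[CH:5]=[O:9]`, which bears C5 and O9. In the ketene, C3 carries its oxygen and is double-bonded to C4, and C4 carries the chlorine and one hydrogen. In the aldehyde, C5 is double-bonded to O9 and carries one hydrogen and the methylene that leads to the tert-butyl ether. The two bonds that form are C4-C5 and C3-O9, while C4-C3 and C5-O9 each drop to a single bond. The product is a four-membered ring of three carbons and one oxygen. It keeps a carbonyl on the ring, and the chlorine and the ether chain stand on neighbouring ring carbons.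

The forecaster reasoned that C3 would be strongly electrophilic. It expected O9 to act as the nucleophile. The forecaster argued that two molecules would have to be organised into a tight geometry, and it judged that the carbonyl would have to be polarised as well. Those two demands were what it thought would set the barrier above the encounter complex. It expected C3-O9 to be fairly advanced at the transition state. It expected C4-C5 to be still long there. The forecaster concluded that one bond well along and the other only starting would make a central transition state.

Now the optimised saddle point, beginning with the new carbon-carbon contact. The structure has C4-C5 at 2.51 Å at the transition state. The forecast of 2.40 Å for C4-C5 came out 0.11 Å too short, which counts as a hit. On the oxygen side of the ring, the same structure has C3-O9 at 1.62 Å. The forecast of 1.82 Å for C3-O9 came out 0.20 Å too long. The path ends with C4-C5 at 1.54 Å at the product end of the path and C3-O9 at 1.37 Å.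

How far has each bond come? Charges are IAO charges and bond orders are Wiberg bond orders in the IAO basis, at B3LYP-D3(BJ)/def2-SVP. The two new bonds show C4-C5 with a bond order of 0.24 at the transition state and C3-O9 with a bond order of 0.59. The two remaining bonds stand at C4-C3 with a bond order of 1.36 and C5-O9 with a bond order of 1.44. Put as progress, C4-C5 has made 24% of its change in bond order, and C3-O9 has made 56% of its change in bond order. The two forming bonds have made 40% of their change in bond order on average. The blind forecast that the transition state would be central holds: the transition state is central. Along the path the bonds change in one stage.

What about the electrons? The free ketene has the HOMO of partner A at -6.6 eV at B3LYP-D3(BJ)/def2-SVP and the LUMO of partner A at -2.2 eV at B3LYP-D3(BJ)/def2-SVP. The free aldehyde has the HOMO of partner B at -6.8 eV at B3LYP-D3(BJ)/def2-SVP and the LUMO of partner B at -0.9 eV at B3LYP-D3(BJ)/def2-SVP. Pairing these up across the two molecules, the gap from the HOMO of partner B to the LUMO of partner A at B3LYP-D3(BJ)/def2-SVP, 4.6 eV, is smaller than the gap from the HOMO of partner A to the LUMO of partner B at B3LYP-D3(BJ)/def2-SVP, 5.7 eV. Charge between the partners comes next: partner B has given up 0.16 e of charge at the transition state, and partner A has taken up 0.16 e of charge at the transition state. At the aldehyde oxygen, the path starts with O9 with a charge of -0.39 e at the reactant end of the path and arrives at O9 with a charge of -0.29 e at the transition state. At the aldehyde carbon, it starts with C5 with a charge of 0.27 e at the reactant end of the path and arrives at C5 with a charge of 0.20 e at the transition state.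

That leaves the energies, the part a chemist planning a reaction looks at hardest. Unless something else is named, an energy here is a free energy (low modes after Grimme, 1 M) at ωB97M-V/def2-TZVP on geometries from B3LYP-D3(BJ)/def2-SVP in the gas phase, and a barrier is counted from the complex of the two partners. Each molecule pays a price to bend into the shape it has at the saddle point, and here the electronic distortion energy of partner B at B3LYP-D3(BJ)/def2-SVP in the gas phase, 8.2 kcal/mol, is smaller than that of partner A, 22.9 kcal/mol. Against that price stands an electronic interaction energy of -18.2 kcal/mol between the two distorted partners at the transition state at B3LYP-D3(BJ)/def2-SVP in the gas phase. The ring closure itself comes with a reaction energy in free energy (low modes after Grimme, 1 M) between the minima at the two ends of the path at ωB97M-V/def2-TZVP//B3LYP-D3(BJ)/def2-SVP in the gas phase that comes to -24.9 kcal/mol.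

Finally, the climb in free energy across the functionals. Taking them in turn, on the geometries optimised at B3LYP-D3(BJ)/def2-SVP, the saddle point's and those of the minima on both sides, the barrier in free energy (low modes after Grimme, 1 M) above the complex of the two partners in the gas phase comes to 24.5 kcal/mol at B3LYP-D3(BJ)/def2-SVP, 23.1 kcal/mol at B3LYP-D3(BJ)/6-31G(d), 22.5 kcal/mol at PBE0-D3(BJ)/def2-TZVP, 29.1 kcal/mol at ωB97X-D/def2-TZVP and 28.7 kcal/mol at ωB97M-V/def2-TZVP. The blind forecast of 27.0 kcal/mol for the barrier in free energy (low modes after Grimme, 1 M) above the complex of the two partners at ωB97M-V/def2-TZVP//B3LYP-D3(BJ)/def2-SVP in the gas phase came out 1.7 kcal/mol too low, which counts as a hit.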